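The drawn step is `C[c:9]1[n:3][n:8][cH:10][n:4][n:2]1.C1CC1[C:7]#[CH:11]>>C[C@@:9]12[N:3]=[N:8][C@@H:10]([N:4]=[N:2]1)[C:7](C1CC1)=[CH:11]2`. The step drawn here, read from left to right, is a Diels-Alder reaction of an azine with an alkyne. The azine is a six-membered ring of four nitrogens and two carbons. C9 carries a methyl group and C10 a hydrogen, and each of these ring carbons has two ring nitrogens as neighbours: N2 and N3 beside C9, N4 and N8 beside C10. The alkyne has a cyclopropyl group on C7 and a hydrogen on the terminal carbon, C11. Two bonds form: C9-C11, between the methyl-bearing ring carbon and the terminal alkyne carbon, and C10-C7, between the ring carbon with the hydrogen and the alkyne carbon with the cyclopropyl group. C9-N2, C9-N3, N4-C10 and N8-C10 each drop to a single bond. N2-N4 and N3-N8 each rise to a double bond, and C7-C11 drops from a triple to a double bond. New in the product is a bicyclic skeleton with C9 and C10 as bridgeheads, joined by three two-atom bridges: C9 now bears the methyl group, N2, N3 and C11, and C10 bears its hydrogen, N4, N8 and C7. Both barriers start from the separated molecules; B3LYP-D3(BJ)/def2-SVP, gas phase, is the level of geometries, harmonic frequencies and energies alike; in this class two molecules meet at the saddle point. The zero-point energy is the vibrational energy left at absolute zero; the saddle point's share less the starting point's is added to the electronic barrier. This step's barrier goes from 13.0 kcal/mol in electronic energy to 14.1 kcal/mol with zero-point energy: by +1.1 kcal/mol. The corrections of 182 counted steps of the class have a median of +1.1 kcal/mol; four fifths lie from +0.8 kcal/mol to +1.5 kcal/mol; the step told here lies inside that range. An estimate for a further step of the class: its electronic barrier and 1.1 kcal/mol on top, give or take 0.4 kcal/mol; at least four counted steps in five bear that out. Checked on this step itself: 14.1 kcal/mol from the rule, 14.1 kcal/mol from the calculation, a distance of 0.0 kcal/mol, inside the margin.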